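The 3-cyanophenyl member: `C[N+:4]([B-:3](F)(F)[CH2:9][C:7](c1cccc(C#N)c1)=[CH2:2])=[CH2:6]>>C[N:4]([B:3](F)F)[CH2:6][CH2:2][C:7](c1cccc(C#N)c1)=[CH2:9]`. The difluoromethyl member: `C[N+:4]([B-:3](F)(F)[CH2:9][C:7](C(F)F)=[CH2:2])=[CH2:6]>>C[N:4]([B:3](F)F)[CH2:6][CH2:2][C:7](C(F)F)=[CH2:9]`. The two reactions drawn here belong to one class: read from left to right, each is a transfer of the allyl group from boron to the imine carbon within the adduct of an allylborane with an imine, over a ring of six, giving an aminoborane.

Note to self: the single change between the two drawings is the group on C7. The 3-cyanophenyl member has a benzene ring there, its cyano group meta to the ring carbon bonded to C7. The difluoromethyl member has a carbon bearing one hydrogen and two fluorines there. All the other atoms are shared, so one account does for both.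

Each reactant has a formal plus charge on N4 and a formal minus charge on B3, and these two atoms are bonded to each other. N4 also carries a methyl group and a double bond to the methylene C6. B3 also carries two fluorines and the methylene C9. C9 is bonded to C7, and C7 is double-bonded to the terminal methylene C2.

As drawn, C2-C6 forms and C9-B3 breaks. C2-C7 drops to a single bond, C7-C9 rises to a double bond, and N4-C6 drops to a single bond.

Position of the group: C7 is an end of neither C2-C6 nor C9-B3. It is the middle carbon of the allyl unit, directly next to C2 and C9, and both of its carbon-carbon bonds in that unit change in the drawing.

Each product is an uncharged aminoborane. N4 carries the methyl group, B3 with its two fluorines, and C6. C6 is joined to C2, C2 to C7, and C7 bears the varied group and a double bond to the terminal methylene C9.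

For either member a barrier is the height above the reactant at its lowest located minimum; two barriers that lie 1.0 kcal/mol or less apart count as too close to call; every barrier below is computed at B3LYP-D3(BJ)/def2-SVP in the gas phase; one set of geometries, from B3LYP-D3(BJ)/def2-SVP, serves both kinds of energy, and the harmonic frequencies come from there too; 298.15 K and 1 atm, ideal gas, are the conditions of the free energies. Each member's transition state is a boat; the chair paths are not compared here. In electronic energy the calculation gives 13.6 kcal/mol for the 3-cyanophenyl member and 15.0 kcal/mol for the difluoromethyl member: the two lie 1.4 kcal/mol apart, and the 3-cyanophenyl member has the lower barrier. In free energy one finds a barrier of 14.8 kcal/mol for the 3-cyanophenyl member and of 15.8 kcal/mol for the difluoromethyl member, a gap of 1.0 kcal/mol: too close to call. The barriers move by +1.2 kcal/mol for the 3-cyanophenyl member and by +0.8 kcal/mol for the difluoromethyl member between electronic energy and free energy; the gap, the difluoromethyl member's barrier less the 3-cyanophenyl member's, goes from +1.4 kcal/mol to +1.0 kcal/mol: a move of 0.4 kcal/mol. Taking the counted pairs of the class together, 213 pairs of 158 reactions, barriers move by 1.6 kcal/mol in the median, gaps by 0.3 kcal/mol, each taken without its sign; in eight of ten pairs the gap moves by 0.7 kcal/mol at most; taken over the 136 pairs whose gap is called in electronic energy: the same order in free energy in 123, the other order in none, too close to call in 13; this pair is one of those counted. As for a further pair of this class, the gap in free energy is usually found within 0.7 kcal/mol of the gap in electronic energy; a barrier by itself moves by 1.6 kcal/mol in the median, at least twice as far as a gap (0.3 kcal/mol); these numbers are on the change of the kind of energy alone, not on how true the harmonic treatment is. This pair's gap moves by 0.4 kcal/mol, within the allowance of 0.7 kcal/mol; the order of the two is called in electronic energy and too close to call in free energy.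

How often such an estimate holds was counted on some computed cases of the class; for further cases it may hold less often.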